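`CO[C:2](=[CH2:4])[CH2:9][O:1][C:3](C(F)(F)F)=[NH:7]`

How far along its path does the saddle point of this step lie, how does that go with the reaction energy, and does the step go with its class?

The bonds change in a ring of six reacting atoms at the saddle point, a chair, made up of N7, C3, O1, C9, C2 and C4 in the reaction `CO[C:2](=[CH2:4])[CH2:9][O:1][C:3](C(F)(F)F)=[NH:7]>>CO[C:2]([CH2:4][NH:7][C:3](C(F)(F)F)=[O:1])=[CH2:9]`. The reactant is `C=C(COC(=N)C(F)(F)F)OC` and the product is `C=C(CNC(=O)C(F)(F)F)OC`. The step drawn here, read from left to right, is a [3,3]-sigmatropic rearrangement of an allylic imidate to an amide (the Overman type).

Walk round the ring atoms in the reactant. N7 carries one hydrogen and is doubly bonded to C3. C3 is the imidate carbon: besides N7 it bears O1 and a trifluoromethyl group. O1 is singly bonded to C3 and to C9, and it links the imidate to the allylic part. C9 is a methylene group joined to C2. C2 bears a methoxy group and is doubly bonded to C4, the methylene end of the alkene. N7 and C4 are the two ends of this chain, and they are not bonded in the reactant.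

Now the changes, read from the two structures. One bond forms and one breaks, and the other four bonds of the ring change order. N7-C4 forms, and O1-C9 breaks. C3-O1 rises to a double bond, and N7-C3 drops to a single bond. C9-C2 rises to a double bond, and C2-C4 drops to a single bond.

The product is the amide. C3 is its carbonyl carbon, doubly bonded to O1 and singly bonded to N7, and it keeps the trifluoromethyl group. N7 joins C3 to C4. C4 is now a methylene group between N7 and C2, and C9 is now the methylene end of the alkene. C2 keeps the methoxy group.

No hydrogen moves: N7 carries one hydrogen on both sides of the arrow, and C4 and C9 carry two each. The reacting atoms thus bear two groups, the trifluoromethyl group on C3, between N7 and O1, and the methoxy group on C2, between the two methylene carbons. The two bonds to trace along the path are N7-C4 and O1-C9.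

A bond's progress is the share made of its change in Wiberg bond order from end to end of the path; the energies, electronic, in the gas phase, at B3LYP-D3(BJ)/def2-SVP, count from the minimum at the reactant end of the path. 35.9 kcal/mol is the barrier, -15.0 kcal/mol the reaction energy. At the saddle point N7-C4 measures 2.21 Å (bond order 0.31) and O1-C9 measures 2.06 Å (bond order 0.33). There the two forming and breaking bonds have come 47% of their way on the mean; in its class, 90 steps computed alike, the median is 45% and eight of ten lie between 43% and 48%: this step lies at the upper edge of that span, within a point of its end. Halved at the median of their reaction energies, -19.1 kcal/mol, these steps show a median of 45% at the saddle points of the more downhill half and of 46% in the other half: within a point of each other: in this class the two halves do not part; this step is of the less downhill half. Three classes, computed alike and ordered by their median reaction energies, each with that median and, behind it, the median of how far the bonds have come at its saddle points: 258 steps of the kind a 1,3-dipolar cycloaddition of an azomethine ylide to an alkene: -43.0 kcal/mol, 27%; this step's own class, 90 steps: -19.1 kcal/mol, 45%; 71 steps of the kind a 1,3-dipolar cycloaddition of nitrous oxide to an alkene: +0.9 kcal/mol, 42%. Of every 100 steps of this step's class 0 have the bond in N7-C4's place further along at the saddle point, 92 the one in O1-C9's place, and in 8 the two are level or no call can be made; in this step O1-C9 is the further along. In this step's class the bonds have come within 3 points of the class's median in eight of ten or more of the steps: so much to allow for on a next step of the class. At the more reliable ωB97M-V/def2-TZVP the median reaction energy for the 1,3-dipolar cycloaddition of nitrous oxide to an alkene would be about -5 kcal/mol in place of +0.9 kcal/mol, so over half of the steps counted for it are downhill, not uphill.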